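Question: what is the barrier of the step `CC(C)(C)[S-:7].C1CC1[CH2:1][Br:6]>>CC(C)(C)[S:7][CH2:1]C1CC1.[Br-:6]`, and which numbers may rightly carry that name?

Start from the drawn structures. In `CC(C)(C)[S-:7]` the sulfur S7 carries the negative charge and is bonded to a carbon with three methyl groups. In `[Br:6][CH2:1]C1CC1` the carbon C1 is a methylene group, bonded to Br6 on one side and to a three-membered carbon ring on the other. S7-C1 forms and C1-Br6 breaks, which gives `CC(C)(C)SCC1CC1` and `[Br-]`.

The forecaster reasoned that the large, polarizable sulfur should be an excellent nucleophile toward this carbon. It reasoned that the methyl groups, one atom back from sulfur, would hamper the approach only slightly. The small ring next to C1 was expected to hinder scarcely beyond a simple primary bromide, and it might even help by stabilising partial positive charge on C1. The forecaster thought that the anion would stay reactive in a polar aprotic medium, so that the barrier should be low. For the reaction energy, the forecaster argued that the new bond should be stronger than the broken one and that the charge would pass to a better solvated ion, so the step was expected to be clearly downhill.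

Now the convention: energies are given in electronic energy at ωB97M-V/def2-TZVP//B3LYP-D3(BJ)/ma-def2-SVP (with p functions on hydrogen) in a conductor-like polarizable continuum model of acetonitrile, unless something else is named, and a barrier is counted from the separated molecules; the geometries were optimised in that medium too. For the saddle point the calculation gives a barrier of 9.2 kcal/mol in electronic energy above the separated molecules at ωB97M-V/def2-TZVP//B3LYP-D3(BJ)/ma-def2-SVP (with p functions on hydrogen) in a conductor-like polarizable continuum model of acetonitrile. On the barrier, the blind forecast of 11.0 kcal/mol for the barrier in electronic energy above the separated molecules at ωB97M-V/def2-TZVP//B3LYP-D3(BJ)/ma-def2-SVP (with p functions on hydrogen) in a conductor-like polarizable continuum model of acetonitrile came out 1.8 kcal/mol too high, which counts as a hit. Between the two sides of the equation lies a reaction energy in electronic energy between the separate, relaxed molecules of the two sides at ωB97M-V/def2-TZVP//B3LYP-D3(BJ)/ma-def2-SVP (with p functions on hydrogen) in a conductor-like polarizable continuum model of acetonitrile that comes to -38.7 kcal/mol. The blind forecast of -21.0 kcal/mol for the reaction energy in electronic energy between the separate, relaxed molecules of the two sides at ωB97M-V/def2-TZVP//B3LYP-D3(BJ)/ma-def2-SVP (with p functions on hydrogen) in a conductor-like polarizable continuum model of acetonitrile came out 17.7 kcal/mol too high.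

Next, the kind of energy. With the vibrations of the ground state included, the same saddle point has a barrier of 8.8 kcal/mol in electronic energy with zero-point energy above the separated molecules at ωB97M-V/def2-TZVP//B3LYP-D3(BJ)/ma-def2-SVP (with p functions on hydrogen) in a conductor-like polarizable continuum model of acetonitrile. The enthalpy of activation is the difference in enthalpy between the transition state and the chosen starting point, that is, the electronic energy with zero-point and thermal terms added on both sides. Its value here is a barrier of 9.4 kcal/mol in enthalpy above the separated molecules at ωB97M-V/def2-TZVP//B3LYP-D3(BJ)/ma-def2-SVP (with p functions on hydrogen) in a conductor-like polarizable continuum model of acetonitrile. The step to the free energy comes next: going from electronic energy to free energy (harmonic, 1 atm) at B3LYP-D3(BJ)/ma-def2-SVP (with p functions on hydrogen) in a conductor-like polarizable continuum model of acetonitrile raises the barrier, counted from the separated molecules, by 9.2 kcal/mol. At the final level this is a barrier of 18.3 kcal/mol in free energy (harmonic, 1 atm) above the separated molecules at ωB97M-V/def2-TZVP//B3LYP-D3(BJ)/ma-def2-SVP (with p functions on hydrogen) in a conductor-like polarizable continuum model of acetonitrile. Treating the low modes differently yields a barrier of 20.1 kcal/mol in free energy (low modes after Grimme, 1 atm) above the separated molecules at ωB97M-V/def2-TZVP//B3LYP-D3(BJ)/ma-def2-SVP (with p functions on hydrogen) in a conductor-like polarizable continuum model of acetonitrile. Changing the standard state as well yields a barrier of 18.2 kcal/mol in free energy (low modes after Grimme, 1 M) above the separated molecules at ωB97M-V/def2-TZVP//B3LYP-D3(BJ)/ma-def2-SVP (with p functions on hydrogen) in a conductor-like polarizable continuum model of acetonitrile.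

Finally, the starting point of the count. The two partners form a complex, and from it the climb is a barrier of 13.5 kcal/mol in electronic energy above the complex of the two partners at ωB97M-V/def2-TZVP//B3LYP-D3(BJ)/ma-def2-SVP (with p functions on hydrogen) in a conductor-like polarizable continuum model of acetonitrile. From that same zero the optimised structures give a barrier of 12.9 kcal/mol in free energy (low modes after Grimme, 1 atm) above the complex of the two partners at ωB97M-V/def2-TZVP//B3LYP-D3(BJ)/ma-def2-SVP (with p functions on hydrogen) in a conductor-like polarizable continuum model of acetonitrile.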